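The bonds to be made and broken here are named by the atom labels of the reaction as drawn: `CC[N+:5](=[CH2:7])[O-:2].C[C:8](C)=[N:4]C(F)(F)F>>CC[N:5]1[CH2:7][C:8](C)(C)[N:4](C(F)(F)F)[O:2]1`.

The step drawn here, read from left to right, is a 1,3-dipolar cycloaddition of a nitrone to an imine. This way round is one of two ways in which these two partners could add; calculation alone does not settle which way such partners take in an experiment.

On the left stand two molecules. The nitrone has a three-atom unit of C7, N5 and O2: C7 is a methylene end doubly bonded to N5, N5 bears the ethyl group and a formal positive charge, and O2 is singly bonded to N5 and bears a formal negative charge. The imine has the double bond C8-N4; C8 carries two methyl groups and N4 carries the trifluoromethyl group. On the right stands one molecule, `CC[N:5]1[CH2:7][C:8](C)(C)[N:4](C(F)(F)F)[O:2]1`, a five-membered ring running O2, N5, C7, C8, N4, with no formal charge on any atom. Two bonds form: C7-C8 joins the methylene end of the nitrone to the imine carbon, and O2-N4 joins the nitrone oxygen to the imine nitrogen. No bond breaks. C7-N5 drops to a single bond, and C8-N4 drops to a single bond. In the product, C8 has four single bonds, to C7, N4 and the two methyl carbons. N4 has three single bonds, to C8, O2 and the trifluoromethyl carbon, and N5 has three, to C7, O2 and the ethyl group.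

Both levels are run on one set of geometries, from B3LYP-D3(BJ)/def2-SVP; the comparison is of electronic energies in the gas phase; each reaction energy is taken between the separate, relaxed molecules of the two sides. For this step the calculation gives a reaction energy of 7.5 kcal/mol at B3LYP-D3(BJ)/def2-SVP and of 5.3 kcal/mol at ωB97M-V/def2-TZVP; that is a shift of -2.2 kcal/mol. For this class (73 counted steps), the median shift is -2.9 kcal/mol and eight of ten fall between -5.4 kcal/mol and -1.5 kcal/mol; this step, not one of those counted, lies inside that span. With a further step of this class in hand, the reaction energy at ωB97M-V/def2-TZVP is estimated as the one at B3LYP-D3(BJ)/def2-SVP less 2.9 kcal/mol; 2.5 kcal/mol is the margin, that span's farthest reach from its median; the margin tells how well the one level can stand in for the other in this class, not how accurate either is. Applied to this step, the rule turns 7.5 kcal/mol into 4.6 kcal/mol (less 2.9 kcal/mol); the value computed at ωB97M-V/def2-TZVP is 5.3 kcal/mol, a gap of 0.7 kcal/mol, inside the margin.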